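Here is the step I keep meeting, `N#CC[C@H:7]1[CH:4]=[CH:8][CH2:3][S:9]1(=O)=O>>N#CC/[CH:7]=[CH:4]\[CH:8]=[CH2:3].O=[S:9]=O`: what changes in it, and how high is its barrier?

Let us read the drawing before anything else. The reactant is a five-membered ring of four carbons and one sulfur, and the sulfur, S9, carries two oxygens as a sulfone group. Two carbons flank S9. C7 bears one hydrogen and a cyanomethyl group, and it is a stereocentre. C3 is a plain methylene with two hydrogens and no substituent. Next to these stand C4 and C8, each with one hydrogen, joined by the one double bond of the ring. The cyano group lies a methylene away from C7, and its bonds stay as drawn on both sides.

Now look at the right-hand side. Sulfur stands there with its two oxygens alone, as sulfur dioxide, and the carbon chain is open. So C7-S9 breaks and C3-S9 breaks: two bonds go, both at sulfur, and no atom takes a new partner. One ring gives two molecules, the diene and sulfur dioxide.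

The four carbons keep their sequence, C7, C4, C8, C3, and each keeps the hydrogens it had, so no hydrogen moves in this step. What differs is where the double bonds stand. C7-C4 rises to a double bond. C8-C3 rises to a double bond. C4-C8 drops to a single bond. The product is a diene with C3 as its methylene end and the cyanomethyl group on C7, and as drawn that group stands cis to C8 across C7-C4.

Every ring atom changes at least one bond here. How high is the saddle point between the ring and the two products, and how far does its height differ from one setting to another?

Energies are electronic, at B3LYP-D3(BJ)/def2-SVP; the barrier is counted from the minimum at the reactant end of the path; each number in a solvent rests on single points at the gas-phase geometries and is set against the gas phase; 0.5 kcal/mol or less counts as about the same. The calculation gives this ring opening a barrier of 25.0 kcal/mol in the gas phase. For acetonitrile, the conductor-like model raises the barrier by 1.7 kcal/mol; SMD raises it by 1.8 kcal/mol. For toluene, the conductor-like model raises the barrier by 1.0 kcal/mol; SMD raises it by 0.8 kcal/mol. Of the two solvents in the conductor-like model, acetonitrile gives the higher barrier, by 0.7 kcal/mol. Charges are IAO charges. The labelled atoms are the ring carbons C7, C4, C8 and C3 and the ring sulfur S9; at them C7-S9 and C3-S9 break, C7-C4 and C8-C3 each rise to a double bond, and C4-C8 drops to a single bond. Signs aside, the labelled atoms bear 0.65 e less charge at the transition state than at the reactant end of the path. Take 100 steps computed alike whose labelled atoms bear over 0.10 e less charge, signs aside, at the transition state: acetonitrile in the conductor-like model lowers the barrier in 31 of them, leaves it about the same in 36 and raises it in 33; this step is among the 33 with the higher barrier; in SMD acetonitrile raises this step's barrier. On the same geometries the more reliable ωB97M-V/def2-TZVP gives this step a gas-phase barrier of 40.0 kcal/mol.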